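`C1COC(/[CH:5]=[S+:8]/[O-:7])O1.CC(C)(C)[C:1]#[CH:6]`

The ring to look at has five atoms at the saddle point, C5, S8 and O7 from one molecule and C1 and C6 from the other: `C1COC(/[CH:5]=[S+:8]/[O-:7])O1.CC(C)(C)[C:1]#[CH:6]>>CC(C)(C)[C:1]1=[CH:6][C@@H:5](C2OCCO2)[S:8][O:7]1`.

As drawn, from left to right, this step is a 1,3-dipolar cycloaddition of a sulfine (a thiocarbonyl oxide) to an alkyne.

On the left, C5 carries a hydrogen and a five-membered ring with two oxygens in it. C5 is doubly bonded to S8, which holds O7; S8 is drawn with a plus charge and O7 with a minus charge. The partner is a terminal alkyne: C1 bears the tert-butyl group and C6 bears the hydrogen. Reading across the arrow, C5-C6 forms and O7-C1 forms, which closes a five-membered ring in the product. C5-S8 drops to a single bond, and the triple bond C1-C6 is a double bond on the right.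

How high is the pass between the two sides, and how much energy does the reaction give off? How far apart do those numbers stand from one level of theory to another?

The saddle point and the minima on both sides were optimised at B3LYP-D3(BJ)/def2-SVP, and every other level below is a single point on those geometries.

Unless something else is named, an energy here is an electronic energy at B3LYP-D3(BJ)/def2-SVP in the gas phase, and a barrier is counted from the separated molecules.

Start at the geometry's own level, where the step has an 8.0 kcal/mol barrier in electronic energy above the separated molecules at B3LYP-D3(BJ)/def2-SVP in the gas phase. The reaction as a whole shows a reaction energy of -71.5 kcal/mol in electronic energy between the separate, relaxed molecules of the two sides at B3LYP-D3(BJ)/def2-SVP in the gas phase.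

Now the single points, beginning with B3LYP/6-31G(d). The climb comes out as a 15.1 kcal/mol barrier in electronic energy above the separated molecules at B3LYP/6-31G(d)//B3LYP-D3(BJ)/def2-SVP in the gas phase. The two sides of the reaction stand at a reaction energy of -61.3 kcal/mol in electronic energy between the separate, relaxed molecules of the two sides at B3LYP/6-31G(d)//B3LYP-D3(BJ)/def2-SVP in the gas phase. Put as a shift, going from B3LYP-D3(BJ)/def2-SVP to B3LYP/6-31G(d)//B3LYP-D3(BJ)/def2-SVP, in electronic energy in the gas phase, raises the barrier, counted from the separated molecules, by 7.1 kcal/mol.

Keep that basis set and take B3LYP-D3(BJ)/6-31G(d). The climb here is an 8.2 kcal/mol barrier in electronic energy above the separated molecules at B3LYP-D3(BJ)/6-31G(d)//B3LYP-D3(BJ)/def2-SVP in the gas phase. For the whole reaction the calculation has a reaction energy of -69.1 kcal/mol in electronic energy between the separate, relaxed molecules of the two sides at B3LYP-D3(BJ)/6-31G(d)//B3LYP-D3(BJ)/def2-SVP in the gas phase. As a shift, going from B3LYP-D3(BJ)/def2-SVP to B3LYP-D3(BJ)/6-31G(d)//B3LYP-D3(BJ)/def2-SVP, in electronic energy in the gas phase, moves the barrier, counted from the separated molecules, by 0.3 kcal/mol, which counts as about the same.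

The third name on that basis set is M06-2X/6-31G(d). The step now has a 12.4 kcal/mol barrier in electronic energy above the separated molecules at M06-2X/6-31G(d)//B3LYP-D3(BJ)/def2-SVP in the gas phase. The reaction comes with a reaction energy of -74.9 kcal/mol in electronic energy between the separate, relaxed molecules of the two sides at M06-2X/6-31G(d)//B3LYP-D3(BJ)/def2-SVP in the gas phase. As a shift, going from B3LYP-D3(BJ)/def2-SVP to M06-2X/6-31G(d)//B3LYP-D3(BJ)/def2-SVP, in electronic energy in the gas phase, raises the barrier, counted from the separated molecules, by 4.4 kcal/mol.

Two levels with one name remain, and ωB97X-D/def2-SVP comes next. Its climb is a 13.2 kcal/mol barrier in electronic energy above the separated molecules at ωB97X-D/def2-SVP//B3LYP-D3(BJ)/def2-SVP in the gas phase. The reaction shows a reaction energy of -75.9 kcal/mol in electronic energy between the separate, relaxed molecules of the two sides at ωB97X-D/def2-SVP//B3LYP-D3(BJ)/def2-SVP in the gas phase. As a shift, going from B3LYP-D3(BJ)/def2-SVP to ωB97X-D/def2-SVP//B3LYP-D3(BJ)/def2-SVP, in electronic energy in the gas phase, raises the barrier, counted from the separated molecules, by 5.2 kcal/mol.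

That leaves ωB97X-D/6-311+G(d,p). The step carries a 15.8 kcal/mol barrier in electronic energy above the separated molecules at ωB97X-D/6-311+G(d,p)//B3LYP-D3(BJ)/def2-SVP in the gas phase. The reaction comes with a reaction energy of -66.1 kcal/mol in electronic energy between the separate, relaxed molecules of the two sides at ωB97X-D/6-311+G(d,p)//B3LYP-D3(BJ)/def2-SVP in the gas phase. As a shift, going from B3LYP-D3(BJ)/def2-SVP to ωB97X-D/6-311+G(d,p)//B3LYP-D3(BJ)/def2-SVP, in electronic energy in the gas phase, raises the barrier, counted from the separated molecules, by 7.8 kcal/mol. Outside that comparison, ωB97M-V/def2-TZVP, which benchmarks usually find more accurate, gives this step a barrier of 19.2 kcal/mol and a reaction energy of -58.6 kcal/mol on the same geometries.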